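The bonds to be made and broken carry their atom labels in this drawing: `Fc1c(F)c(F)c([C:2]2=[C:1](Cl)[C:6](=[O:10])[C:4](=[O:9])[O:5]2)c(F)c1F>>[O+:9]#[C-:4].Fc1c(F)c(F)c([C:2](=[O:5])[C:1](Cl)=[C:6]=[O:10])c(F)c1F`. As drawn, from left to right, this step is a loss of carbon monoxide from a furan-2,3-dione to an alpha-oxoketene.

O5-C4 and C4-C6 are the two bonds that break, and both belong to C4. No pair of atoms apart in the reactant is bonded in the products; what is new on the product side is multiple bonding between atoms already joined. The reactant is a five-membered ring holding one oxygen, one carbon-carbon double bond and two neighbouring carbonyl groups. Its ring oxygen is O5, and C4 is the carbonyl carbon bonded to it, with O9 as its own oxygen. The second carbonyl carbon is C6, with O10 as its oxygen. C2 carries a pentafluorophenyl group and C1 a chlorine atom.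

With its two ring bonds cut, C4 departs with O9 as the small product, carbon monoxide, `[C-:4]#[O+:9]`, drawn with a negative charge on C4 and a positive charge on O9. C4-O9, a double bond in the ring, is drawn triple in that product. The other product is the open chain `[O:10]=[C:6]=[C:1](Cl)[C:2](=[O:5])c1c(F)c(F)c(F)c(F)c1F`. O5-C2 rises to a double bond, and C2 becomes a ketone carbon. C1-C2 drops to a single bond. C6-C1 rises to a double bond, and C6 is the ketene carbon, with double bonds to C1 and O10. In the chain, C1 is the link between the ketone carbon C2 and the ketene carbon C6.

Throughout this class one molecule becomes two; a reaction energy here is the product side's energy less the reactant side's, taken between the separate, relaxed molecules of the two sides; energies, geometries and harmonic frequencies alike come from B3LYP-D3(BJ)/def2-SVP, gas phase; each species counts as an ideal gas at 1 atm, 298.15 K. A correction of -15.8 kcal/mol leads from this step's reaction energy of 24.6 kcal/mol in electronic energy to 8.8 kcal/mol in free energy. By itself the entropy term is -13.3 kcal/mol: each of the two products has translation and rotation of its own, where the one reactant had a single share; zero-point energy and thermal enthalpy make up the other -2.5 kcal/mol of the correction. Over 8,144 computed steps of every class in which one molecule becomes two (up to 24 non-hydrogen atoms), the corrections centre on a median of -15.1 kcal/mol, with four in five between -17.1 kcal/mol and -13.3 kcal/mol; without a class to go by, the estimate is the electronic reaction energy less 15.1 kcal/mol, give or take 2.0 kcal/mol. That margin comes from the steps counted, most of which lose a small molecule, and does not hold for every class: many steps that split a molecule take off about 18 kcal/mol. Among 350 counted steps of this class the median correction is -15.7 kcal/mol; -16.2 kcal/mol to -14.9 kcal/mol holds four in five; the step told here stands inside that range. On a further step of the class the estimate of the reaction energy in free energy is its electronic reaction energy less 15.7 kcal/mol, give or take 0.8 kcal/mol (how far that range reaches from its median); a margin here is on the correction alone, not on the reaction energy's own accuracy. Worked on this step, the rule by the count of molecules gives 9.5 kcal/mol; computed: 8.8 kcal/mol; 0.7 kcal/mol apart, inside the count's margin of 2.0 kcal/mol. The class's rule, worked likewise: 24.6 kcal/mol less 15.7 kcal/mol gives 8.9 kcal/mol, 0.1 kcal/mol from the computed 8.8 kcal/mol, inside the class's margin of 0.8 kcal/mol; on this step the class's rule is the closer of the two. This step's electronic reaction energy is better taken from ωB97M-V/def2-TZVP, which on the same geometries gives +17.1 kcal/mol.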